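`C[C@@H]1[O:5][C:8](=[O:2])[CH2:7]1`

A methyl group sits on the ring carbon that is bonded to both O5 and C7, and the carbonyl carbon C8, bearing O2, lies between O5 and the methylene carbon C7. The step as drawn is `C[C@@H]1[O:5][C:8](=[O:2])[CH2:7]1>>[O+:2]#[C-:8].C[C@@H]1[O:5][CH2:7]1`. The four-membered ring of `C[C@H]1[CH2:7][C:8](=[O:2])[O:5]1` gives up C8 with O2 as `[C-:8]#[O+:2]`, and the three-membered ring of `C[C@H]1[CH2:7][O:5]1` is left. Two bonds break, C7-C8 and C8-O5, and C7-O5 forms; C8-O2 rises to a triple bond. The methyl-bearing carbon keeps all its bonds.

From these structures the forecaster reasoned that C7-C8 was the weaker of the two breaking bonds. C8-O5 was thought to resist stretching through its partial double-bond character. C7-C8 should therefore lengthen well ahead of C8-O5, and C7 should swing onto O5 only then. That sequence would give a path in two stages through a single saddle point: a carbon-carbon cleavage, then a coupled carbon-oxygen exchange. The forecaster argued that the step would be uphill and that the new C7-O5 bond would have to be almost formed before carbon monoxide could leave, so the transition state should be late. The forecaster judged the height of the barrier from two strong bonds that would have to break in one concerted event with no catalyst.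

Two conventions apply to the numbers along the path. Barriers are counted from the minimum at the reactant end of the path; unless something else is named they are given in electronic energy, in the gas phase, at B3LYP-D3(BJ)/def2-SVP. By bond order is meant the Wiberg bond order in the IAO basis. The atoms to watch from the reactant end are C7, C8 and O5. In the calculation, at 26% of the stretch of the path in which the bonds change the electronic energy at B3LYP-D3(BJ)/def2-SVP in the gas phase is 68.1 kcal/mol above the minimum at the reactant end of the path, with C7-O5 at 2.13 Å (bond order 0.11), C7-C8 at 1.92 Å (0.78), C8-O5 at 1.82 Å (0.69).

Where does the transition state lie? The transition state lies at 51% of the stretch of the path in which the bonds change. The blind forecast that the transition state would be late does not hold: the three forming and breaking bonds have made 54% of their change in bond order at the transition state, on average: by that measure (under 40% early, over 60% late) it is central; where it lies on the way, in per cent of the stretch, is another measure. How high does that saddle point stand? The calculation gives a barrier in electronic energy above the minimum at the reactant end of the path at ωB97M-V/def2-TZVP//B3LYP-D3(BJ)/def2-SVP in the gas phase that comes to 96.9 kcal/mol. Next to it stands a barrier in electronic energy above the minimum at the reactant end of the path at B3LYP-D3(BJ)/def2-SVP in the gas phase that comes to 97.1 kcal/mol. The blind forecast of 63.0 kcal/mol for the barrier in electronic energy above the minimum at the reactant end of the path at B3LYP-D3(BJ)/def2-SVP in the gas phase came out 34.1 kcal/mol too low.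

And do the bonds change together or one after the other? C8-O5 reaches half of its change at 41% of the stretch of the path in which the bonds change; C7-C8 reaches half of its change at 47% of that stretch; C7-O5 reaches half of its change at 55% of that stretch. The forecast that C7-C8 would lengthen well ahead of C8-O5 does not hold: C8-O5 reaches half of its change first. As to the sequence, the blind forecast that C7-C8 would change before C7-O5 along the path has the numbers leaning in its favour: they put C7-C8 ahead of C7-O5, though not by enough on every measure for a firm call. The forecast that the path would run in two stages does not hold: along the path the bonds change in one stage.

The next bonds to read are C7-O5, C7-C8 and C8-O5. On the computed path, at 99% of the stretch of the path in which the bonds change the electronic energy at B3LYP-D3(BJ)/def2-SVP in the gas phase is 50.9 kcal/mol above the minimum at the reactant end of the path, with C7-O5 at 1.52 Å (bond order 0.90), C7-C8 at 2.50 Å (0.04), C8-O5 at 2.31 Å (0.09). The point at 99% of that stretch is not the path's end: its energy stands 14.7 kcal/mol above the minimum at the product end of the path. The step carries a reaction energy of 36.2 kcal/mol in electronic energy between the minima at the two ends of the path at B3LYP-D3(BJ)/def2-SVP in the gas phase.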